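`[CH:3]#[N+:8][NH-:4].CCOC(=O)[CH:7]=[C:5](C)C`

Student: How high is the barrier of this step, and how far does that number differ from one level of theory to another?

Tutor: Start with the ring of five atoms in which the bonds change at the saddle point, C3, N8, N4, C7 and C5, and with the reaction itself: `[CH:3]#[N+:8][NH-:4].CCOC(=O)[CH:7]=[C:5](C)C>>CCOC(=O)[C@H:7]1[NH:4][N:8]=[CH:3][C:5]1(C)C`. The step drawn here, read from left to right, is a 1,3-dipolar cycloaddition of a nitrile imine to an alkene.

Read the left side atom by atom. In the first molecule, C3 carries a triple bond to N8, N8 bears the positive charge, and N4 bears the negative charge and one hydrogen. In the second molecule, C7 holds the ester group, C5 holds two methyl groups, and C5-C7 is a double bond. On the right side, C3 is bonded to C5 and N4 is bonded to C7, so two bonds form, C3-C5 and N4-C7. C5-C7 drops to a single bond, and C3-N8 stands as a double bond in the product. At the saddle point the carbonyl group on C7 is s-cis: its oxygen lies on the same side of its bond to C7 as the double bond C5-C7.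

The saddle point and the minima on both sides were optimised at B3LYP-D3(BJ)/def2-SVP, and every other level here is a single point on those geometries. How high is the saddle point at each level? How far does each value stand from the one at the geometry's own level? Here the level is B3LYP-D3(BJ)/def2-SVP in the gas phase, energies are told in electronic energy and a barrier is measured from the separated molecules, save where something else is named.

The geometry's own level assigns the step a 4.8 kcal/mol barrier at B3LYP-D3(BJ)/def2-SVP in the gas phase, in electronic energy, above the separated molecules. The opening single point carries an 11.5 kcal/mol barrier at B3LYP/6-31G(d)//B3LYP-D3(BJ)/def2-SVP in the gas phase, in electronic energy, above the separated molecules. The second single point carries a 12.4 kcal/mol barrier at B3LYP/def2-SVP//B3LYP-D3(BJ)/def2-SVP in the gas phase, in electronic energy, above the separated molecules. The third comes out with a 3.8 kcal/mol barrier at B3LYP-D3(BJ)/6-31G(d)//B3LYP-D3(BJ)/def2-SVP in the gas phase, in electronic energy, above the separated molecules. A change of functional and basis set gives a 6.5 kcal/mol barrier at PBE0-D3(BJ)/def2-TZVP//B3LYP-D3(BJ)/def2-SVP in the gas phase, in electronic energy, above the separated molecules. The last single point gives an 8.4 kcal/mol barrier at ωB97M-V/def2-TZVP//B3LYP-D3(BJ)/def2-SVP in the gas phase, in electronic energy, above the separated molecules.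

And where does the product lie relative to the two molecules? The geometry's own level assigns a reaction energy of -57.4 kcal/mol at B3LYP-D3(BJ)/def2-SVP in the gas phase, in electronic energy, between the separate, relaxed molecules of the two sides. The single points, in the same order, start with a reaction energy of -50.5 kcal/mol at B3LYP/6-31G(d)//B3LYP-D3(BJ)/def2-SVP in the gas phase, in electronic energy, between the separate, relaxed molecules of the two sides. Next comes a reaction energy of -49.2 kcal/mol at B3LYP/def2-SVP//B3LYP-D3(BJ)/def2-SVP in the gas phase, in electronic energy, between the separate, relaxed molecules of the two sides. The third entry is a reaction energy of -58.7 kcal/mol at B3LYP-D3(BJ)/6-31G(d)//B3LYP-D3(BJ)/def2-SVP in the gas phase, in electronic energy, between the separate, relaxed molecules of the two sides. Then the step shows a reaction energy of -61.6 kcal/mol at PBE0-D3(BJ)/def2-TZVP//B3LYP-D3(BJ)/def2-SVP in the gas phase, in electronic energy, between the separate, relaxed molecules of the two sides. The last entry is a reaction energy of -64.3 kcal/mol at ωB97M-V/def2-TZVP//B3LYP-D3(BJ)/def2-SVP in the gas phase, in electronic energy, between the separate, relaxed molecules of the two sides.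

Now set each single point beside the geometry's own level, in the same order, and return to the barrier. On the opening single point, from B3LYP-D3(BJ)/def2-SVP to B3LYP/6-31G(d)//B3LYP-D3(BJ)/def2-SVP the barrier, counted from the separated molecules, rises by 6.7 kcal/mol; both barriers are in electronic energy in the gas phase. On the second, from B3LYP-D3(BJ)/def2-SVP to B3LYP/def2-SVP//B3LYP-D3(BJ)/def2-SVP the barrier, counted from the separated molecules, rises by 7.6 kcal/mol; both barriers are in electronic energy in the gas phase. On the third, from B3LYP-D3(BJ)/def2-SVP to B3LYP-D3(BJ)/6-31G(d)//B3LYP-D3(BJ)/def2-SVP the barrier, counted from the separated molecules, moves by 1.0 kcal/mol: the two values count as about the same; both barriers are in electronic energy in the gas phase. On the fourth, from B3LYP-D3(BJ)/def2-SVP to PBE0-D3(BJ)/def2-TZVP//B3LYP-D3(BJ)/def2-SVP the barrier, counted from the separated molecules, rises by 1.7 kcal/mol; both barriers are in electronic energy in the gas phase. And on the last, from B3LYP-D3(BJ)/def2-SVP to ωB97M-V/def2-TZVP//B3LYP-D3(BJ)/def2-SVP the barrier, counted from the separated molecules, rises by 3.6 kcal/mol; both barriers are in electronic energy in the gas phase.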